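`C=[C:9]([CH:5]=O)/[C:8](N)=[CH:1]/O`

Four atoms make up the ring in which the bonds change at the saddle point: C1, C5, C9 and C8. In the reactant `C=[C:9]([CH:5]=O)/[C:8](N)=[CH:1]/O` the formyl carbon C5 hangs on C9. C9 is joined to C8, and C8 is doubly bonded to C1, the carbon that bears the hydroxyl group.

What has to happen on the way to `C=[C:9]=[C:8](N)[C@@H:1](O)[CH:5]=O`? The formyl group moves across. C9-C5 breaks and C1-C5 forms. C8-C1 drops to a single bond, and C8-C9 rises to a double bond. C9 then carries two double bonds in a row, and C1 becomes a stereocentre with four different neighbours.

How high is the climb through such a ring? One convention is needed beforehand: energies are given in electronic energy at B3LYP-D3(BJ)/def2-SVP in the gas phase, unless something else is named, and a barrier is counted from the minimum at the reactant end of the path. The geometries of the saddle point and of the minima on both sides come from that level, and for the formyl shift the calculation gives a barrier in electronic energy above the minimum at the reactant end of the path at B3LYP-D3(BJ)/def2-SVP in the gas phase that comes to 58.5 kcal/mol.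

Where does the path end in energy? Between reactant and allene product the calculation finds a reaction energy in electronic energy between the minima at the two ends of the path at B3LYP-D3(BJ)/def2-SVP in the gas phase that comes to 22.0 kcal/mol.

What does the number do when the dispersion term is left out? The single points then give a barrier in electronic energy above the minimum at the reactant end of the path at B3LYP/def2-SVP//B3LYP-D3(BJ)/def2-SVP in the gas phase that comes to 58.2 kcal/mol. Seen from the side of the correction, at B3LYP-D3(BJ)/def2-SVP, in electronic energy, the D3(BJ) dispersion term moves the barrier, counted from the minimum at the reactant end of the path, by 0.3 kcal/mol, which counts as about the same. For the reaction energy the same single points yield a reaction energy in electronic energy between the minima at the two ends of the path at B3LYP/def2-SVP//B3LYP-D3(BJ)/def2-SVP in the gas phase that comes to 21.4 kcal/mol.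

And with the third level, which differs in both parts of its name? Here the calculation arrives at a barrier in electronic energy above the minimum at the reactant end of the path at M06-2X/def2-TZVP//B3LYP-D3(BJ)/def2-SVP in the gas phase that comes to 59.1 kcal/mol. The product side comes out as a reaction energy in electronic energy between the minima at the two ends of the path at M06-2X/def2-TZVP//B3LYP-D3(BJ)/def2-SVP in the gas phase that comes to 19.0 kcal/mol. As for the barrier set against the geometry's own level, going from B3LYP-D3(BJ)/def2-SVP to M06-2X/def2-TZVP//B3LYP-D3(BJ)/def2-SVP, in electronic energy in the gas phase, moves the barrier, counted from the minimum at the reactant end of the path, by 0.6 kcal/mol, which counts as about the same.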